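Question: for `C#C[C@H](O)C#N`, which bonds change on each of two rival channels, how far has each bond come at the saddle point, and how high is each barrier?

In the reactant, drawn with labels as `O[C@H:6]([C:4]#[N:9])[C:5]#[CH:3]`, C6 carries a hydroxyl group, one hydrogen, the cyano group made of C4 and N9, and an ethynyl group whose inner carbon is C5 and whose terminal carbon is C3. The cyano group is bound through C4, and N9 is its outer atom. Both channels break C6-C4 and bind N9 instead, so in both products the group is bound through nitrogen, with a positive formal charge on N9 and a negative one on C4. The channels differ in the carbon that receives N9. Channel 1, `C#C[C@H:6](O)[C:4]#[N:9]>>C#C[C@H:6](O)[N+:9]#[C-:4]`, forms C6-N9: the group remains on C6, and the ethynyl and hydroxyl groups stay as drawn. Channel 2, `O[C@H:6]([C:4]#[N:9])[C:5]#[CH:3]>>O[CH:6]=[C:5]=[CH:3][N+:9]#[C-:4]`, forms C3-N9: the group stands on the terminal carbon in the product, C6-C5 rises to a double bond, C5-C3 drops from a triple to a double bond, and the product is drawn as an allene with the hydroxyl group on C6 and the nitrogen on C3.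

The forecaster pictured channel 1 as a sideways swing of the cyano group through a tight three-centred transition state. It reasoned that this geometry would be cramped and that the bonding in it would be weak. The forecaster thought that channel 2 would be well organised, with a five-membered cyclic transition state and six electrons shifting at once. It judged that this cyclic transition state should be more comfortable than the sideways shift. The forecaster expected that channel 2 would have the lower barrier, and that channel 1 would lie above it by a definite gap.

The level is ωB97X-D3/def2-TZVP in the gas phase and the energies are given in electronic energy, unless something else is named; a barrier is counted from the reactant as the data set optimised it. The energies at ωB97X-D3/def2-TZVP are those of the data set of Grambow, Pattanaik and Green; the set checked for each saddle point that the motion of the imaginary mode fits the bonds that change and reports no path followed down from any of them; bond orders, charges and any energy named at B3LYP-D3(BJ)/def2-SVP are ours, on the data set's geometries. The blind forecast that channel 2 would have the lower barrier does not hold: the barrier in electronic energy at ωB97X-D3/def2-TZVP in the gas phase (above the reactant as the data set optimised it) on channel 1, 54.8 kcal/mol, is lower than that on channel 2, 79.7 kcal/mol. For the size of the separation, the blind forecast of 6.0 kcal/mol for the gap by which channel 2 would lie below the other, both barriers taken in electronic energy at ωB97X-D3/def2-TZVP in the gas phase (above the reactant as the data set optimised it), came out 30.9 kcal/mol too large.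

Turning to the transition states themselves, the bond orders are of Wiberg's kind, in the IAO basis and the charges are IAO charges, at B3LYP-D3(BJ)/def2-SVP on the data set's geometries. On channel 1, the calculation finds that C6-N9 has made 34% of its change in bond order at the transition state of channel 1, and C6-C4 has made 56% of its change in bond order. In channel 2 the reacting atoms C6, C5, C3, N9 and C4 form a ring of five atoms at the transition state. There, C3-N9 has made 12% of its change in bond order at the transition state of channel 2, and C6-C4 has made 82% of its change in bond order. At the transition state of channel 2, C3-N9 is less advanced than C6-C4. On the position of each transition state, the transition state is central in both channels.

The two barriers come next as a pair: the barrier in electronic energy at ωB97X-D3/def2-TZVP in the gas phase (above the reactant as the data set optimised it) of channel 2 lies 24.9 kcal/mol above that of channel 1. No winner is named among these channels: the data set holds further channels from this reactant that are not told here. For the overall step, the reaction energy in electronic energy at ωB97X-D3/def2-TZVP in the gas phase (between the two sides as the data set optimised them) on channel 1, 17.0 kcal/mol, is higher than that on channel 2, 10.0 kcal/mol.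

What sets the two transition states apart can be asked one quantity at a time. For the bond that both channels break, the share of its change in bond order that C6-C4 has made at the transition state of channel 2, 82%, is larger than that at the transition state of channel 1, 56%. The charges give the next contrast. At C6, the charge on C6 at the transition state of channel 1, 0.20 e, is more negative than that at the transition state of channel 2, 0.27 e. At the nitrogen, the calculation has a charge of -0.23 e on N9 at the transition state of channel 1, set beside a charge of -0.39 e on N9 at the transition state of channel 2. At the cyano carbon, the charge on C4 at the transition state of channel 1, -0.11 e, is more positive than that at the transition state of channel 2, -0.29 e.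

Does the charge on C4 go along with the barrier here?

In this pair the lower barrier in electronic energy at ωB97X-D3/def2-TZVP in the gas phase goes with the less negative charge on C4 at the transition state.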